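`C[S:6]CC1CC1.COC(=O)[CH2:1][Cl:7]`

As drawn, S6 of `CSCC1CC1` bears a methyl group and a cyclopropylmethyl group, and the three-membered ring stands one carbon away from the sulfur. C1 of `COC(=O)[CH2:1][Cl:7]` bears Cl7 and the ester group. The reaction as drawn is `C[S:6]CC1CC1.COC(=O)[CH2:1][Cl:7]>>COC(=O)[CH2:1][S@@+:6](C)CC1CC1.[Cl-:7]`. The step drawn here, read from left to right, is a bimolecular alkylation of a sulfide by an alkyl halide to a sulfonium salt. Two bonds change in it: S6-C1 forms and C1-Cl7 breaks. The left side is neutral, and the right side holds a sulfonium cation and a chloride anion.

From these structures the forecaster reasoned that S6 would attack C1 from the side opposite Cl7. The forecaster expected the ester group beside C1 to make that carbon electrophilic. It reasoned that sulfur should be a soft nucleophile well matched to a carbon center. The cyclopropyl ring should leave the electronics of S6 nearly unchanged. The forecaster pictured bond making and bond breaking in the same region of the path, with one smooth stage from end to end. It reasoned that chloride would be a competent leaving group but not an excellent one. The forecaster concluded that C1-Cl7 would change ahead of S6-C1, since the leaving group should loosen before sulfur could bind tightly. The forecaster assumed that neutral partners going to an ion pair would be an uphill change. It reasoned that this should push the transition state past the midpoint to the late side. The forecaster argued that the same charge separation should also lift the barrier above that of a substitution that creates no new charges.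

Now to the path itself. What follows is electronic energy at B3LYP-D3(BJ)/ma-def2-SVP (with p functions on hydrogen) in a conductor-like polarizable continuum model of acetonitrile wherever nothing else is named, with each barrier counted from the complex of the two partners; the geometries were optimised in that medium too. The charges are IAO charges and the bond orders are of Wiberg's kind, in the IAO basis.

The bonds to watch are S6-C1 and C1-Cl7: 3% into the stretch of the path in which the bonds change, the electronic energy at B3LYP-D3(BJ)/ma-def2-SVP (with p functions on hydrogen) in a conductor-like polarizable continuum model of acetonitrile stands at 3.9 kcal/mol above the complex of the two partners; S6-C1 is 2.86 Å long (bond order 0.06), C1-Cl7 is 1.89 Å long (0.88).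

Where does the transition state lie? The transition state comes at 46% of the stretch of the path in which the bonds change. The blind forecast that the transition state would be late does not hold: judged by how far the bond changes have come at the transition state, 47% on average (under 40% early, over 60% late), the transition state is central; the per cent of the stretch says where it lies on the way, which is another measure.

The height of this saddle point comes out as a barrier in electronic energy above the complex of the two partners at ωB97M-V/def2-TZVP//B3LYP-D3(BJ)/ma-def2-SVP (with p functions on hydrogen) in a conductor-like polarizable continuum model of acetonitrile that comes to 21.5 kcal/mol. The path's own profile gives a barrier in electronic energy above the complex of the two partners at B3LYP-D3(BJ)/ma-def2-SVP (with p functions on hydrogen) in a conductor-like polarizable continuum model of acetonitrile that comes to 13.1 kcal/mol. The blind forecast of 23.0 kcal/mol for the barrier in electronic energy above the complex of the two partners at B3LYP-D3(BJ)/ma-def2-SVP (with p functions on hydrogen) in a conductor-like polarizable continuum model of acetonitrile came out 9.9 kcal/mol too high.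

Do the bonds change together or one after the other? The blind forecast that C1-Cl7 would change before S6-C1 along the path has the numbers leaning for it: they put C1-Cl7 ahead, though not by enough on every measure for a firm call. For the shape of the profile, the forecast that the path would run in one stage holds: the path has a single stage.

Then come S6-C1 and C1-Cl7 once more: 51% into the stretch of the path in which the bonds change, the electronic energy at B3LYP-D3(BJ)/ma-def2-SVP (with p functions on hydrogen) in a conductor-like polarizable continuum model of acetonitrile stands at 12.9 kcal/mol above the complex of the two partners; S6-C1 is 2.41 Å long (bond order 0.45), C1-Cl7 is 2.38 Å long (0.38).

The point at 51% of that stretch is not the path's end: its energy stands 19.6 kcal/mol above the minimum at the product end of the path. The path has a -6.7 kcal/mol reaction energy in electronic energy between the minima at the two ends of the path at B3LYP-D3(BJ)/ma-def2-SVP (with p functions on hydrogen) in a conductor-like polarizable continuum model of acetonitrile. The forecaster's guess that going to the ion pair would be uphill does not hold at this level.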